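`Fc1ccccc1/[CH:8]=[CH:3]/[CH2:5][B:7]1OCCO1`

The bond to be made is B7-C8 and the bond to be broken is B7-C5, in this reaction: `Fc1ccccc1/[CH:8]=[CH:3]/[CH2:5][B:7]1OCCO1>>Fc1ccccc1[C@@H:8]([CH:3]=[CH2:5])[B:7]1OCCO1`. The step drawn here, read from left to right, is a 1,3-borotropic shift of an allylboron compound.

The reactant is a single neutral molecule, and nothing else takes part as drawn. Its three-carbon chain runs C8, C3, C5. C8 carries one hydrogen and an ortho-fluorophenyl group, with the fluorine on the ring carbon next to the one bonded to C8. C3 carries one hydrogen and is joined to C8 by the double bond of the chain. That double bond is drawn trans, with the aryl ring and C5 on opposite sides. C5 is a methylene carbon, singly bonded to C3 and to B7. The boron atom has three neighbours: that methylene carbon and two oxygens. Those oxygens belong to a five-membered ring of boron, two oxygens and two methylene carbons, a cyclic ester of ethylene glycol. None of the bonds of that ring changes in this step.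

The boron changes carbon along the chain: B7-C5 breaks and B7-C8 forms. C5-C3 rises to a double bond, and C3-C8 drops to a single bond. No hydrogen changes carbon, and the product is an isomer of the reactant. In the product, `[CH2:5]=[CH:3][C@@H:8]([B:7]1OCCO1)c1ccccc1F`, C8 bears hydrogen, the aryl ring, boron and C3, and is a stereocentre, drawn as one enantiomer. C5 is now a terminal methylene end of a vinyl group.

Gas phase, electronic energies, barriers from the reactant at its lowest located minimum; the geometries come from B3LYP-D3(BJ)/def2-SVP. Between M06-2X/def2-TZVP and ωB97M-V/def2-TZVP this step's barrier moves by +1.5 kcal/mol: from 38.9 kcal/mol to 40.4 kcal/mol. Over 47 steps of the class, computed alike, that change has a median of +1.5 kcal/mol; its middle eight tenths run from +1.2 kcal/mol to +1.7 kcal/mol: this step lies inside that span. For a next step of this class computed alike: add the class's median to the barrier at M06-2X/def2-TZVP and allow for 0.3 kcal/mol: so near the sum came to the barrier at ωB97M-V/def2-TZVP in eight of ten or more of these steps. Held against this step: the sum, 40.4 kcal/mol, lies 0.0 kcal/mol from the barrier at ωB97M-V/def2-TZVP, 40.4 kcal/mol: inside the allowance.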